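Let us start from the bonds in `C/[CH:5]=[N+:6](/C)[O-:9].CC/[CH:8]=[N:4]/C>>CC[C@@H:8]1[O:9][N:6](C)[C@H:5](C)[N:4]1C`. C5-N4 forms and O9-C8 forms: these are the two new bonds on our board. C5-N6 drops to a single bond, and N4-C8 drops to a single bond. On the left, N6 carries the formal positive charge and O9 the formal negative charge; on the right, both formal charges are gone. The product, as drawn, has a ring of five atoms, running C8, O9, N6, C5, N4 and back to C8. The ethyl group stays on C8 and the methyl group stays on C5.

The step drawn here, read from left to right, is a 1,3-dipolar cycloaddition of a nitrone to an imine.

So we have two questions to write up. How high is the saddle point on the way to that ring, and what is the reaction energy? A third stands beside them: how far do those two numbers differ from one level to another?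

We work from one set of structures. The saddle point and the minima on both sides are optimised at B3LYP-D3(BJ)/def2-SVP, and every other level on our board is a single point on those structures. In the optimised saddle point the reacting atoms form a ring of five atoms, and the arrangement is exo.

The setting, unless another is named: electronic energy, B3LYP-D3(BJ)/def2-SVP, the gas phase, with a barrier measured from the separated molecules. The calculation gives a 9.9 kcal/mol barrier in electronic energy above the separated molecules at B3LYP-D3(BJ)/def2-SVP in the gas phase. For the whole step we write down a reaction energy of -21.6 kcal/mol in electronic energy between the separate, relaxed molecules of the two sides at B3LYP-D3(BJ)/def2-SVP in the gas phase.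

Now we start a new line on the board, with an 18.6 kcal/mol barrier in electronic energy above the separated molecules at B3LYP/6-31G(d)//B3LYP-D3(BJ)/def2-SVP in the gas phase. Beside it we write a reaction energy of -14.0 kcal/mol in electronic energy between the separate, relaxed molecules of the two sides at B3LYP/6-31G(d)//B3LYP-D3(BJ)/def2-SVP in the gas phase. From B3LYP-D3(BJ)/def2-SVP to B3LYP/6-31G(d)//B3LYP-D3(BJ)/def2-SVP the barrier, counted from the separated molecules, rises by 8.7 kcal/mol; both barriers are in electronic energy in the gas phase.

We keep the basis set of that line and change the functional. On those same geometries we now have a 10.3 kcal/mol barrier in electronic energy above the separated molecules at M06-2X/6-31G(d)//B3LYP-D3(BJ)/def2-SVP in the gas phase. Next to it goes a reaction energy of -30.6 kcal/mol in electronic energy between the separate, relaxed molecules of the two sides at M06-2X/6-31G(d)//B3LYP-D3(BJ)/def2-SVP in the gas phase. From B3LYP-D3(BJ)/def2-SVP to M06-2X/6-31G(d)//B3LYP-D3(BJ)/def2-SVP the barrier, counted from the separated molecules, moves by 0.4 kcal/mol: the two values count as about the same; both barriers are in electronic energy in the gas phase.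

Now we keep that functional and change the basis set. This line opens with a 15.2 kcal/mol barrier in electronic energy above the separated molecules at M06-2X/def2-TZVP//B3LYP-D3(BJ)/def2-SVP in the gas phase. It continues with a reaction energy of -23.6 kcal/mol in electronic energy between the separate, relaxed molecules of the two sides at M06-2X/def2-TZVP//B3LYP-D3(BJ)/def2-SVP in the gas phase. From B3LYP-D3(BJ)/def2-SVP to M06-2X/def2-TZVP//B3LYP-D3(BJ)/def2-SVP the barrier, counted from the separated molecules, rises by 5.3 kcal/mol; both barriers are in electronic energy in the gas phase.

The last line has another functional and another basis set. On it we write a 14.7 kcal/mol barrier in electronic energy above the separated molecules at ωB97X-D/6-311+G(d,p)//B3LYP-D3(BJ)/def2-SVP in the gas phase. Beside that stands a reaction energy of -22.4 kcal/mol in electronic energy between the separate, relaxed molecules of the two sides at ωB97X-D/6-311+G(d,p)//B3LYP-D3(BJ)/def2-SVP in the gas phase. From B3LYP-D3(BJ)/def2-SVP to ωB97X-D/6-311+G(d,p)//B3LYP-D3(BJ)/def2-SVP the barrier, counted from the separated molecules, rises by 4.8 kcal/mol; both barriers are in electronic energy in the gas phase.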